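`C[Si](C)(C)C[C:1]1=[CH:7][CH2:9][N:5]=[N:3][C@@H:8]1C`

The six-membered ring of the reactant holds a nitrogen-nitrogen double bond between N3 and N5. C8, bonded to N3, carries a methyl group and a hydrogen, while C9, bonded to N5, is an unsubstituted methylene. C1, next to C8, bears the trimethylsilylmethyl group and is doubly bonded to C7, which links to C9. Of the two carbons that lose a nitrogen, one has a substituent and the other has none, and the silicon stands in a side chain, one carbon removed from C1. The step as drawn is `C[Si](C)(C)C[C:1]1=[CH:7][CH2:9][N:5]=[N:3][C@@H:8]1C>>C[Si](C)(C)C/[C:1](=[CH:8]\C)[CH:7]=[CH2:9].[N:3]#[N:5]`. The step drawn here, read from left to right, is a retro-Diels-Alder loss of dinitrogen from a 3,6-dihydropyridazine to a diene.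

Two bonds break, C8-N3 and C9-N5. C8-C1 rises to a double bond, C7-C9 rises to a double bond, and C1-C7 drops to a single bond, while N3-N5 rises to a triple bond as N3 and N5 leave as dinitrogen. In the diene, C8 is a terminal carbon with its methyl group, C1 an inner carbon with the trimethylsilylmethyl group, and C9 the unsubstituted end.

The saddle point of this step and the minima on both sides were optimised at B3LYP-D3(BJ)/def2-SVP, and each other level named below is a single point on those geometries. How high is the barrier at the level of the geometry? What do the other levels give for the same saddle point, and how far does each number lie from the first? Barriers are counted from the reactant at its lowest located minimum; unless something else is named they are given in electronic energy, in the gas phase, at B3LYP-D3(BJ)/def2-SVP. The step carries a barrier of 8.9 kcal/mol in electronic energy above the reactant at its lowest located minimum at B3LYP-D3(BJ)/def2-SVP in the gas phase. The single-point series opens with a barrier of 9.5 kcal/mol in electronic energy above the reactant at its lowest located minimum at B3LYP/6-31G(d)//B3LYP-D3(BJ)/def2-SVP in the gas phase, and its next entry is a barrier of 9.8 kcal/mol in electronic energy above the reactant at its lowest located minimum at B3LYP/def2-SVP//B3LYP-D3(BJ)/def2-SVP in the gas phase. A change of basis set alone gives a barrier of 7.7 kcal/mol in electronic energy above the reactant at its lowest located minimum at B3LYP-D3(BJ)/def2-TZVP//B3LYP-D3(BJ)/def2-SVP in the gas phase. The series continues with a barrier of 11.2 kcal/mol in electronic energy above the reactant at its lowest located minimum at M06-2X/def2-TZVP//B3LYP-D3(BJ)/def2-SVP in the gas phase. It closes with a barrier of 13.0 kcal/mol in electronic energy above the reactant at its lowest located minimum at ωB97X-D/def2-TZVP//B3LYP-D3(BJ)/def2-SVP in the gas phase.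

The same levels also describe the two sides of the step, the dihydropyridazine on one and the diene with dinitrogen on the other. The calculation has a -31.0 kcal/mol reaction energy in electronic energy between the separate, relaxed molecules of the two sides at B3LYP-D3(BJ)/def2-SVP in the gas phase. The opening pair of single points comes to a -33.5 kcal/mol reaction energy in electronic energy between the separate, relaxed molecules of the two sides at B3LYP/6-31G(d)//B3LYP-D3(BJ)/def2-SVP in the gas phase and a -35.0 kcal/mol reaction energy in electronic energy between the separate, relaxed molecules of the two sides at B3LYP/def2-SVP//B3LYP-D3(BJ)/def2-SVP in the gas phase. The change of basis set alone brings a -37.3 kcal/mol reaction energy in electronic energy between the separate, relaxed molecules of the two sides at B3LYP-D3(BJ)/def2-TZVP//B3LYP-D3(BJ)/def2-SVP in the gas phase. The remaining two come to a -37.1 kcal/mol reaction energy in electronic energy between the separate, relaxed molecules of the two sides at M06-2X/def2-TZVP//B3LYP-D3(BJ)/def2-SVP in the gas phase and a -34.5 kcal/mol reaction energy in electronic energy between the separate, relaxed molecules of the two sides at ωB97X-D/def2-TZVP//B3LYP-D3(BJ)/def2-SVP in the gas phase.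

Each single point can now be set against the level of the geometry, in the same order. To begin the series, going from B3LYP-D3(BJ)/def2-SVP to B3LYP/6-31G(d)//B3LYP-D3(BJ)/def2-SVP, in electronic energy in the gas phase, moves the barrier, counted from the reactant at its lowest located minimum, by 0.6 kcal/mol, which counts as about the same. For its next entry, going from B3LYP-D3(BJ)/def2-SVP to B3LYP/def2-SVP//B3LYP-D3(BJ)/def2-SVP, in electronic energy in the gas phase, moves the barrier, counted from the reactant at its lowest located minimum, by 0.9 kcal/mol, which counts as about the same. With the basis set as the only difference, going from B3LYP-D3(BJ)/def2-SVP to B3LYP-D3(BJ)/def2-TZVP//B3LYP-D3(BJ)/def2-SVP, in electronic energy in the gas phase, lowers the barrier, counted from the reactant at its lowest located minimum, by 1.2 kcal/mol. Next in line, going from B3LYP-D3(BJ)/def2-SVP to M06-2X/def2-TZVP//B3LYP-D3(BJ)/def2-SVP, in electronic energy in the gas phase, raises the barrier, counted from the reactant at its lowest located minimum, by 2.3 kcal/mol. Finally, going from B3LYP-D3(BJ)/def2-SVP to ωB97X-D/def2-TZVP//B3LYP-D3(BJ)/def2-SVP, in electronic energy in the gas phase, raises the barrier, counted from the reactant at its lowest located minimum, by 4.1 kcal/mol.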